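Let us start with what is drawn on the board: `C=[CH:3][C@H:2](C)[C:8](=O)[NH:6]N`. C2 is the stereocentre in the middle; it carries a methyl group, the vinyl carbon C3 and the carbonyl carbon C8. C8 is bonded to its oxygen and to N6, and N6 carries a hydrogen and the second nitrogen of the hydrazide. C3 is the inner carbon of a terminal alkene. So C3, C2, C8 and N6 make a chain of four atoms.

Now the products, `C[CH:2]=[C:8]=O` and `C=[CH:3][NH:6]N`. N6 ends up on C3, so N6-C3 forms. C2-C3 breaks, and N6-C8 breaks. C2-C8 rises to a double bond, which gives the ketene. The reacting atoms form a ring of four atoms at the transition state.

What would one say from the structures alone? A forecaster reasoned that a four-centre step of this kind should be costly. It argued that the amide bond would be hard to give up, that overlap in a four-membered arrangement would be poor, and that the nitrogen would have to attack a plain alkene carbon. On the sequence, the forecaster pictured N6 twisting and detaching from C8 to begin with, and it thought that the new bond to C3 would close only once N6 was freed. The forecaster concluded that this should give two distinguishable stages through one saddle. It also reasoned that bond breaking would carry the ascent, so the top should lie roughly midway between the two ends.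

Before we walk along the path we fix our conventions: the level is B3LYP-D3(BJ)/def2-SVP in the gas phase and the energies are given in electronic energy, unless something else is named; a barrier is counted from the minimum at the reactant end of the path. For the bonds, bond orders are Wiberg bond orders in the IAO basis and charges are IAO charges.

We begin at the reactant end and look at the gap between N6 and C3 and at the two bonds that have to go. 1% into the stretch of the path in which the bonds change, the electronic energy at B3LYP-D3(BJ)/def2-SVP in the gas phase stands at 42.1 kcal/mol above the minimum at the reactant end of the path; N6-C3 is 2.17 Å long (bond order 0.08), C2-C3 is 1.55 Å long (0.99), N6-C8 is 1.38 Å long (1.13).

Where is the top of the path? In the calculation, the transition state comes at 29% of the stretch of the path in which the bonds change. The climb comes out as an 88.0 kcal/mol barrier in electronic energy above the minimum at the reactant end of the path at B3LYP-D3(BJ)/def2-SVP in the gas phase. Single points on the same geometries give an 87.8 kcal/mol barrier in electronic energy above the minimum at the reactant end of the path at ωB97M-V/def2-TZVP//B3LYP-D3(BJ)/def2-SVP in the gas phase. On the height, then, the blind forecast of 58.0 kcal/mol for the barrier in electronic energy above the minimum at the reactant end of the path at B3LYP-D3(BJ)/def2-SVP in the gas phase lies 30.0 kcal/mol under the calculated value.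

How are the three bonds placed against one another at the saddle? N6-C3 is further along than N6-C8 at the transition state. For the nitrogen's two bonds over the whole path we have two markers: N6-C3 reaches half of its change at 24% of the stretch of the path in which the bonds change, and N6-C8 reaches half of its change at 48% of that stretch. As to the sequence, the blind forecast that N6-C8 would change before N6-C3 along the path does not hold: along the path N6-C8 lags behind N6-C3. The forecast that the path would run in two stages does not hold: along the path the bonds change in one stage. Concerning the place of the saddle, the forecast that the transition state would be central holds: judged by how far the bond changes have come, the transition state is central.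

What remains is the product side, where we ask how much still ties the nitrogen to the ketene carbon. 75% into the stretch of the path in which the bonds change, the electronic energy at B3LYP-D3(BJ)/def2-SVP in the gas phase stands at 50.5 kcal/mol above the minimum at the reactant end of the path; N6-C3 is 1.42 Å long (bond order 1.03), C2-C3 is 2.82 Å long (0.02), N6-C8 is 1.96 Å long (0.36).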